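I start at the reactant end of the path, with the two molecules as drawn. I write the reaction down: `O=[C:9]=[C:7](F)F.CO[C:6]#[C:5]C(F)(F)F>>CO[C:6]1=[C:5](C(F)(F)F)[C:7](F)(F)[C:9]1=O`. As drawn, from left to right, this step is a [2+2] cycloaddition of a ketene with an alkyne to a cyclobutenone.

I take the left side atom by atom. C9 is the central carbon of the ketene. It carries the oxygen by a double bond and is joined to C7 by a second double bond. C7 carries two fluorines. In the alkyne, C6 carries the methoxy group and C5 carries the trifluoromethyl group. C6 and C5 share the triple bond.

Now the right side. I count the ring: four atoms, all carbon. The methoxy group stays on C6, the trifluoromethyl group stays on C5, the two fluorines stay on C7, and the oxygen stays on C9. C7 is now joined to C5, and C9 is now joined to C6. Two bonds form, C7-C5 and C9-C6. C7-C9 is drawn double on the left and single on the right. C6-C5 is drawn triple on the left and double on the right. These are the bonds I follow along the path.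

Now I need numbers for them. The level is B3LYP-D3(BJ)/def2-SVP in the gas phase, the energies are given in electronic energy and a barrier is counted from the complex of the two partners, unless something else is named. Bond orders are Wiberg bond orders in the IAO basis and charges are IAO charges.

Where does the transition state lie on this path? 12% of the stretch of the path in which the bonds change lies before the transition state. Now I look at C9-C6 and C7-C5. At 12% of the stretch of the path in which the bonds change, the electronic energy at B3LYP-D3(BJ)/def2-SVP in the gas phase is 13.7 kcal/mol above the complex of the two partners, with C7-C5 at 2.78 Å (bond order 0.09), C9-C6 at 1.98 Å (0.31). For the barrier, the calculation finds a 13.7 kcal/mol barrier at B3LYP-D3(BJ)/def2-SVP in the gas phase, in electronic energy, above the complex of the two partners. Beside it stands a 16.0 kcal/mol barrier at ωB97M-V/def2-TZVP//B3LYP-D3(BJ)/def2-SVP in the gas phase, in electronic energy, above the complex of the two partners.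

Is the transition state early or late? Early or late is judged here by the bond orders: on average the two forming bonds have come 20% of their way at the transition state (early under 40%, late over 60%), which makes it early; the place on the way, in per cent of the stretch, is a second measure. Which of the two forming bonds stands further along at the transition state? At the transition state, C9-C6 is further along than C7-C5.

Do the two bonds change together or one after the other? Along the path C9-C6 changes before C7-C5. Where on the stretch does C9-C6 reach the middle of its change? C9-C6 has made half of its change by 16% of the stretch of the path in which the bonds change. And C7-C5? C7-C5 has made half of its change by 69% of that stretch. The path runs in two stages through a single transition state, with no minimum between them.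

I keep going along the path and watch C7 and C5. At 76% of the stretch of the path in which the bonds change, the electronic energy at B3LYP-D3(BJ)/def2-SVP in the gas phase is 13.1 kcal/mol below the complex of the two partners, with C7-C5 at 2.10 Å (bond order 0.58), C9-C6 at 1.51 Å (0.88). From the point at 76% of that stretch the energy has 64.4 kcal/mol yet to fall to the minimum at the product end of the path. The step comes out with a -77.5 kcal/mol reaction energy at B3LYP-D3(BJ)/def2-SVP in the gas phase, in electronic energy, between the minima at the two ends of the path.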